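How far along its path does the saddle point of this step lie, and does the step go with its class?

Let us begin with what sits on the reacting atoms in the step as drawn, `COC(=O)[c:4]1[n:2][n:7][n:1](-c2ccc([N+](=O)[O-])cc2)[n:5]1>>COC(=O)[C:4]#[N+:5][N-:1]c1ccc([N+](=O)[O-])cc1.[N:2]#[N:7]`. C4 carries the ester group: its carbonyl carbon is bonded straight to C4, and a methoxy group sits on that carbonyl carbon. N1 carries a phenyl ring, attached directly, and that phenyl ring has a nitro group at the para position. N2, N7 and N5 carry no substituent at all. Walk round the ring of the left-hand molecule and you meet C4, N2, N7, N1, N5, and then C4 again. That ring has five members, one carbon and four nitrogens. So the two substituted ring atoms, C4 and N1, are separated on one side by N5 alone and on the other side by the pair N2 and N7.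

The step drawn here, read from left to right, is a loss of dinitrogen from a 2,5-disubstituted tetrazole to a nitrile imine.

Now read the right-hand side against the left. Two molecules stand there. One is dinitrogen, made of N2 and N7 and nothing else. The other holds the chain C4, N5, N1, with the ester group still on C4 and the nitrophenyl group still on N1. Two bonds break: C4-N2 and N1-N7. Those two cuts take the pair N2 and N7 out of the ring, so the ring is gone from the products. No bond forms between atoms that were unjoined: every link among the labelled atoms on the right already stands on the left. The remaining two changes are changes of order. C4-N5 is drawn as a triple bond in the product. N7-N2 is drawn as a triple bond in dinitrogen. Formal charges appear as well: beside the pair inside the nitro group, which both structures have, the product carries a plus on N5 and a minus on N1. The two breaking bonds are the ones to watch along the path: C4-N2 at the atom bearing the ester group, N1-N7 at the atom bearing the nitrophenyl group.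

Counted from the minimum at the reactant end of the path, the energies are electronic, at B3LYP-D3(BJ)/def2-SVP in the gas phase; how far a bond has come is measured by the share made of its change in Wiberg bond order from end to end of the path. The barrier comes to 33.1 kcal/mol, the reaction energy to +12.5 kcal/mol. The saddle point has C4-N2 at 1.78 Å (bond order 0.50) and N1-N7 at 2.37 Å (bond order 0.20). 73%: so far, on the mean, the two breaking bonds have come at the saddle point; over 256 steps of the class, computed alike, the median is 68%, and the middle eight tenths run from 67% to 70%: this step lies over the upper end of that span. These steps split at their median reaction energy, +19.1 kcal/mol: the less uphill half has its saddle points at a median of 68%, the other half at 68%: within a point of each other: in this class the two halves do not part; this step is of the less uphill half. Beside two other classes computed alike, from the most downhill on, each with its median reaction energy and the median of how far the bonds have come at its saddle points: a 1,3-dipolar cycloaddition of a nitrile oxide to an alkyne, 129 steps: -76.2 kcal/mol, 18%; a 1,3-dipolar cycloaddition of a diazo compound to a thiocarbonyl group, 49 steps: -23.1 kcal/mol, 31%; this step's class, 256 steps: +19.1 kcal/mol, 68%. Within 2 points of the median of this step's class: there lie eight of ten or more of its steps, and so much a next step of the class has to allow for.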